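The step is drawn as `Br[c:8]1[cH:4][cH:9]o[cH:5]1.FC(F)[CH:7]=[O:6]>>FC(F)[C@@H:7]1[C@H:5]2O[C@H:9]([CH:4]=[C:8]2Br)[O:6]1`. In the five-membered ring, C5 and C9 are the two carbons bonded to the ring oxygen. C5 is also bonded to C8, which bears the bromine, while C9 is bonded to C4, which bears only hydrogen. On the other partner, C7 carries the difluoromethyl group and is double-bonded to O6. Two bonds form, C5-C7 and C9-O6. C7-O6 drops to a single bond, and C8-C4 rises to a double bond, leaving the former ring oxygen as a bridge between C5 and C9.

The step drawn here, read from left to right, is a hetero-Diels-Alder reaction of a diene with a heterodienophile.

The forecaster reasoned that the ring would forfeit its stabilization in the addition. The forecaster argued that the new carbon-oxygen bond would be strong, but that the carbonyl pi bond given up would be strong as well. The forecaster expected the reaction to end below the reactants in electronic energy. The forecaster thought that the difluoromethyl group should make C7 quite electrophilic and should lower the barrier. The bromine on C8 was thought to oppose this slightly. The barrier would then come from weighing the loss to the ring against the activated carbonyl partner.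

Unless the sentence names something else, read every energy as electronic energy at ωB97M-V/def2-TZVP on geometries from B3LYP-D3(BJ)/def2-SVP in the gas phase and every barrier as measured from the separated molecules.

At the transition state the reacting atoms form a ring of six atoms, in the endo form. The calculation places this saddle point at a barrier of 17.3 kcal/mol at ωB97M-V/def2-TZVP//B3LYP-D3(BJ)/def2-SVP in the gas phase, in electronic energy, above the separated molecules. On the height of the saddle point, the blind forecast of 24.0 kcal/mol for the barrier in electronic energy above the separated molecules at ωB97M-V/def2-TZVP//B3LYP-D3(BJ)/def2-SVP in the gas phase turned out 6.7 kcal/mol too high.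

Zero-point energy comes in with a barrier of 19.1 kcal/mol at ωB97M-V/def2-TZVP//B3LYP-D3(BJ)/def2-SVP in the gas phase, in electronic energy with zero-point energy, above the separated molecules. The enthalpy of activation is the heat content of the saddle point minus that of the starting molecules: electronic energy plus zero-point energy plus the thermal energy of motion. For this quantity the calculation has a barrier of 18.2 kcal/mol at ωB97M-V/def2-TZVP//B3LYP-D3(BJ)/def2-SVP in the gas phase, in enthalpy, above the separated molecules. The next entry on the ladder is a barrier of 33.0 kcal/mol at ωB97M-V/def2-TZVP//B3LYP-D3(BJ)/def2-SVP in the gas phase, in free energy (harmonic, 1 atm), above the separated molecules. The treatment of the low modes gives a barrier of 33.2 kcal/mol at ωB97M-V/def2-TZVP//B3LYP-D3(BJ)/def2-SVP in the gas phase, in free energy (low modes after Grimme, 1 atm), above the separated molecules. A change of standard state brings a barrier of 31.1 kcal/mol at ωB97M-V/def2-TZVP//B3LYP-D3(BJ)/def2-SVP in the gas phase, in free energy (harmonic, 1 M), above the separated molecules and, with the low modes treated in the same way, a barrier of 31.3 kcal/mol at ωB97M-V/def2-TZVP//B3LYP-D3(BJ)/def2-SVP in the gas phase, in free energy (low modes after Grimme, 1 M), above the separated molecules.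

Up to here the zero has been the separated molecules. The two partners also form a complex at the reactant end of the path. The same saddle point stands at a barrier of 22.0 kcal/mol at ωB97M-V/def2-TZVP//B3LYP-D3(BJ)/def2-SVP in the gas phase, in electronic energy, above the complex of the two partners. With this zero the calculation also has a barrier of 23.1 kcal/mol at ωB97M-V/def2-TZVP//B3LYP-D3(BJ)/def2-SVP in the gas phase, in electronic energy with zero-point energy, above the complex of the two partners and a barrier of 21.7 kcal/mol at ωB97M-V/def2-TZVP//B3LYP-D3(BJ)/def2-SVP in the gas phase, in enthalpy, above the complex of the two partners. The free-energy count from the complex gives a barrier of 25.9 kcal/mol at ωB97M-V/def2-TZVP//B3LYP-D3(BJ)/def2-SVP in the gas phase, in free energy (harmonic, 1 atm), above the complex of the two partners. Its low-mode counterpart is a barrier of 24.9 kcal/mol at ωB97M-V/def2-TZVP//B3LYP-D3(BJ)/def2-SVP in the gas phase, in free energy (low modes after Grimme, 1 atm), above the complex of the two partners.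

The step leads to the bridged product. The step has a -6.0 kcal/mol reaction energy at ωB97M-V/def2-TZVP//B3LYP-D3(BJ)/def2-SVP in the gas phase, in electronic energy, between the separate, relaxed molecules of the two sides. The blind forecast of -6.0 kcal/mol for the reaction energy in electronic energy between the separate, relaxed molecules of the two sides at ωB97M-V/def2-TZVP//B3LYP-D3(BJ)/def2-SVP in the gas phase turned out exactly right, which counts as a hit. The path shows a -1.2 kcal/mol reaction energy at ωB97M-V/def2-TZVP//B3LYP-D3(BJ)/def2-SVP in the gas phase, in electronic energy, between the minima at the two ends of the path. The same path carries a 4.3 kcal/mol reaction energy at B3LYP-D3(BJ)/def2-SVP in the gas phase, in electronic energy, between the minima at the two ends of the path.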